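Look at the two molecules before any energy is mentioned. The first partner, `C/[CH:9]=[CH:6]/[CH:2]=[CH:7]/C=O`, is a chain of two conjugated carbon-carbon double bonds; a methyl group sits on C9 at one end, and an aldehyde group sits on C7 at the other end. The second partner, `FC(F)(F)[CH:4]=[O:8]`, is an aldehyde whose carbonyl carbon C4 carries a trifluoromethyl group, with O8 as its carbonyl oxygen. What has to happen to reach `C[C@@H:9]1[CH:6]=[CH:2][C@H:7](C=O)[O:8][C@@H:4]1C(F)(F)F`? C9-C4 forms and C7-O8 forms. C9-C6 drops to a single bond, C2-C7 drops to a single bond, and C4-O8 drops to a single bond. C6-C2 rises to a double bond. At the saddle point the reacting atoms form a ring of six atoms, endo, with the four-carbon chain s-cis.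

Now you ask: how high is the barrier? And you must ask at once: in which kind of energy, and counted from where? Here is the convention: energies are given in electronic energy at ωB97M-V/def2-TZVP//B3LYP-D3(BJ)/def2-SVP in the gas phase, unless something else is named, and a barrier is counted from the separated molecules. For this saddle point the calculation gives a barrier in electronic energy above the separated molecules at ωB97M-V/def2-TZVP//B3LYP-D3(BJ)/def2-SVP in the gas phase that comes to 22.4 kcal/mol.

Walk through the kinds of energy with me. What does the zero-point energy do? You obtain a barrier in electronic energy with zero-point energy above the separated molecules at ωB97M-V/def2-TZVP//B3LYP-D3(BJ)/def2-SVP in the gas phase that comes to 24.4 kcal/mol. The enthalpy of activation is the difference in heat content, thermal terms included, between the transition state and the starting point of the count. Its computed value is a barrier in enthalpy above the separated molecules at ωB97M-V/def2-TZVP//B3LYP-D3(BJ)/def2-SVP in the gas phase that comes to 23.4 kcal/mol. And the free energy? With all vibrations taken as harmonic, you read a barrier in free energy (harmonic, 1 atm) above the separated molecules at ωB97M-V/def2-TZVP//B3LYP-D3(BJ)/def2-SVP in the gas phase that comes to 38.3 kcal/mol. How are the low modes to be handled? Treated the other way, they lead to a barrier in free energy (low modes after Grimme, 1 atm) above the separated molecules at ωB97M-V/def2-TZVP//B3LYP-D3(BJ)/def2-SVP in the gas phase that comes to 38.7 kcal/mol. Which standard state do you choose? With the other one, the same saddle point has a barrier in free energy (low modes after Grimme, 1 M) above the separated molecules at ωB97M-V/def2-TZVP//B3LYP-D3(BJ)/def2-SVP in the gas phase that comes to 36.8 kcal/mol.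

Now the starting point of the count. From where else may you count? Back in the bare electronic energy, the climb out of the complex of the two partners is a barrier in electronic energy above the complex of the two partners at ωB97M-V/def2-TZVP//B3LYP-D3(BJ)/def2-SVP in the gas phase that comes to 21.6 kcal/mol. In free energy, the optimised structures yield a barrier in free energy (low modes after Grimme, 1 atm) above the complex of the two partners at ωB97M-V/def2-TZVP//B3LYP-D3(BJ)/def2-SVP in the gas phase that comes to 24.8 kcal/mol. How far apart do the two zeros lie on the surface where the geometries were found? There, counted from the complex of the two partners the barrier in electronic energy at B3LYP-D3(BJ)/def2-SVP in the gas phase is 2.2 kcal/mol higher than counted from the separated molecules. One caution: in a basis of this size each partner borrows the other's basis functions once the two are close, which lowers the complex and the transition state by a few kcal/mol against the separated molecules (basis-set superposition).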